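I start from the drawings. The methyl member is `C/[C:4](N)=[N:9]\[C:7](C)=[CH:8]\C`, the hydroxy member is `C/[C:4](N)=[N:9]\[C:7](C)=[CH:8]\O`. The chain of reacting atoms runs C8, C7, N9, C4. C4 carries an amino group and a methyl group. C7 carries a methyl group. C8 carries one hydrogen and the group that varies. The whole step for the methyl member is `C/[C:4](N)=[N:9]\[C:7](C)=[CH:8]\C>>C[C:4]1(N)[N:9]=[C:7](C)[CH:8]1C`. The C4-C8 bond forms, and a ring of four atoms closes. I note where the change sits. It sits directly on C8, an atom that takes on a new bond.

What would one expect from that alone? The forecaster reasoned that the closure has polar character. It reasoned that C4 would act as the electrophilic end and that C8 would act as the nucleophilic end. The forecaster mistakenly assumed that a hydroxy group on C8 should push electron density onto that carbon (the oxygen lone pair in fact enriches the far alkene carbon, C7), and so expected the group to strengthen charge transfer toward C4 as the bond forms. The forecaster thought that a methyl group would do this only weakly. Against this, the forecaster argued that the oxygen lone pair should stabilise the open chain through conjugation, and that this would be partly given up on closure. The forecaster judged that the supposed activation of C8 would outweigh that cost.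

Now I need energies, and I fix the convention once: the level is ωB97M-V/def2-TZVP//B3LYP-D3(BJ)/def2-SVP in the gas phase and the energies are given in electronic energy, unless something else is named; a barrier is counted from the minimum at the reactant end of the path. I go to the two barriers. The calculation gives that the barrier in electronic energy above the minimum at the reactant end of the path at ωB97M-V/def2-TZVP//B3LYP-D3(BJ)/def2-SVP in the gas phase of the hydroxy member lies 3.0 kcal/mol below that of the methyl member. On which member it is: the blind forecast that the hydroxy member would have the lower barrier holds: the barrier in electronic energy above the minimum at the reactant end of the path at ωB97M-V/def2-TZVP//B3LYP-D3(BJ)/def2-SVP in the gas phase for the methyl member, 35.8 kcal/mol, is higher than that for the hydroxy member, 32.8 kcal/mol. On the size of the gap: the blind forecast of 2.0 kcal/mol for the gap by which the hydroxy member would lie below the other, both barriers taken in electronic energy above the minimum at the reactant end of the path at ωB97M-V/def2-TZVP//B3LYP-D3(BJ)/def2-SVP in the gas phase, came out 1.0 kcal/mol too small, which counts as a hit.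

I turn to the saddle points. For bond orders, the bond orders are of Wiberg's kind, in the IAO basis, at B3LYP-D3(BJ)/def2-SVP. I ask about C4-C8, the bond at the varied carbon, and the calculation gives that the two members are about the same in the C4-C8 distance and the share of its change in bond order that C4-C8 has made, all at the transition state. On the place along the path, the transition state is central in both members. I finish with where the step ends: the reaction energy in electronic energy between the minima at the two ends of the path at ωB97M-V/def2-TZVP//B3LYP-D3(BJ)/def2-SVP in the gas phase for the methyl member, 8.1 kcal/mol, and that for the hydroxy member, 8.4 kcal/mol, are about the same.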